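One bond has to be made and three broken in `O=[c:9]1[o:5][n:6][c:1]([CH2:4]c2ccoc2)[o:2]1>>O=[C:9]=[O:5].c1cc([CH2:4][N:6]=[C:1]=[O:2])co1`: C4-N6 forms, while C4-C1, N6-O5 and C9-O2 break. The step drawn here, read from left to right, is a loss of carbon dioxide from a dioxazolone to an isocyanate (the Lossen type).

What stands on the left? The reactant `O=[c:9]1[o:5][n:6][c:1]([CH2:4]c2ccoc2)[o:2]1` is a five-membered ring of two carbons, two oxygens and one nitrogen. The ring runs C9, O5, N6, C1, O2 and back to C9, with a double bond between N6 and C1. C9 carries a carbonyl oxygen outside the ring.

What sits at the reacting atoms? N6 carries nothing beyond its two ring neighbours. C1 carries the methylene carbon C4, which bears two hydrogens and a furan ring, attached through a ring carbon one atom removed from the furan oxygen.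

What stands on the right? There are two molecules. The first is carbon dioxide, `O=[C:9]=[O:5]`, made of C9, O5 and the carbonyl oxygen. O5-C9 rises to a double bond.

The second is the isocyanate `[O:2]=[C:1]=[N:6][CH2:4]c1ccoc1`, with the chain N6, C1, O2. C4 passes from C1 to N6 with its two hydrogens and the furan ring. C1-O2 rises to a double bond.

Each reaction energy is taken between the separate, relaxed molecules of the two sides; both levels are run on one set of geometries, from B3LYP-D3(BJ)/def2-SVP; all energies are electronic energies in the gas phase. The reaction energy of this step is -38.8 kcal/mol at B3LYP-D3(BJ)/def2-SVP, -42.9 kcal/mol at B3LYP-D3(BJ)/def2-TZVP; that is a shift of -4.1 kcal/mol. For this class (256 counted steps), shifts run from -4.5 kcal/mol to -3.5 kcal/mol in eight cases of ten, with a median of -3.9 kcal/mol; this step is among those counted and lies inside that span. For a further step in this class, the estimate of the reaction energy at B3LYP-D3(BJ)/def2-TZVP is the value at B3LYP-D3(BJ)/def2-SVP less 3.9 kcal/mol, give or take 0.6 kcal/mol, as far as that span reaches from the median; that margin is on the change of level alone. On this step: -38.8 kcal/mol less 3.9 kcal/mol gives -42.7 kcal/mol, against -42.9 kcal/mol at B3LYP-D3(BJ)/def2-TZVP, 0.2 kcal/mol away, inside the margin.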